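`C[C:6]1=[C:5](Cl)[CH2:2][O:7][C:1](=O)[CH2:3]1>>C[C:6]([C:5](Cl)=[CH2:2])=[CH2:3].O=[C:1]=[O:7]`

`COC(=O)c1ccc([C:6]2=[C:5](Cl)[CH2:2][O:7][C:1](=O)[CH2:3]2)cc1>>COC(=O)c1ccc([C:6]([C:5](Cl)=[CH2:2])=[CH2:3])cc1.O=[C:1]=[O:7]`

One class holds both reactions shown: taken from left to right as drawn, either one is a retro-hetero-Diels-Alder loss of carbon dioxide from a 3,6-dihydro-2-pyranone to a diene.

A single group separates the two structures: C6 carries a methyl group in the methyl member and a 4-(methoxycarbonyl)phenyl group in the 4-(methoxycarbonyl)phenyl member. The left-hand side of each reaction holds one molecule, built on a six-membered ring with one oxygen among its ring atoms. Around that ring run C1, which bears the carbonyl oxygen, then O7, C2, C5, which bears the chlorine, C6 and C3, with a double bond between C6 and C5. The right-hand side of each reaction holds two molecules: carbon dioxide, made up of C1, O7 and the carbonyl oxygen, and a diene with the chain C3, C6, C5, C2. Two bonds of the ring break, C3-C1 and C2-O7, and the ring is gone. C3-C6 rises to a double bond, and so does C5-C2. O7-C1 rises to a double bond, and C6-C5 drops to a single bond. On both sides the changed group is bonded directly to C6, an atom whose bonds change, and C6 stands next to C3, one end of a broken bond. In the 4-(methoxycarbonyl)phenyl member, a carbon of the phenyl ring is the atom on C6, and the methoxycarbonyl group stands further off, at the para position of that ring.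

A reaction energy is, for both members, the difference between the separate, relaxed molecules of the two sides, left-hand side subtracted from right-hand side; only the kind of energy changes; level and medium stay B3LYP-D3(BJ)/def2-SVP and the gas phase; two reaction energies within 1.0 kcal/mol of each other are too close to call; otherwise the more negative one is named as the lower; the structures of reactants and products were optimised once, at B3LYP-D3(BJ)/def2-SVP, and their harmonic frequencies come from that level too; free energy is meant at 298.15 K, with each molecule as an ideal gas at 1 atm; one molecule ends as two in both reactions: translation and rotation are gained at the cost of vibration, a gain of entropy that the free energy counts and the electronic energy does not.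

Taken in electronic energy, the reaction energy is 3.6 kcal/mol in the methyl member's case and 3.0 kcal/mol in the 4-(methoxycarbonyl)phenyl member's, 0.6 kcal/mol from each other: no lower member is named.

In free energy the methyl member shows a reaction energy of -9.9 kcal/mol, the 4-(methoxycarbonyl)phenyl member one of -11.7 kcal/mol, so that the 4-(methoxycarbonyl)phenyl member lies 1.8 kcal/mol lower.

The 4-(methoxycarbonyl)phenyl member's reaction energy less the methyl member's equals the energy of an exchange on paper, in which the 4-(methoxycarbonyl)phenyl member's reaction runs forwards and the methyl member's backwards.

As the kind of energy changes, the methyl member's reaction energy shifts by -13.5 kcal/mol, the 4-(methoxycarbonyl)phenyl member's by -14.7 kcal/mol; with its sign, the difference is -0.6 kcal/mol before and -1.8 kcal/mol after the change, 1.2 kcal/mol apart.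

From 247 reactions of this class 300 pairs were formed and counted: a reaction energy shifts by 14.4 kcal/mol in the median, a difference by 0.5 kcal/mol (sizes only); eight in ten differences change by 1.2 kcal/mol at most; of 215 pairs with a lower member in electronic energy, that member is still the lower in free energy in 176, the other one in 1, and the call is too close in 38; the pairs counted for the class include this pair.

For a pair of the class that was not counted, no correction is applied: the difference in electronic energy is taken over in free energy, and eight times out of ten that misses by 1.2 kcal/mol or less; in 176 of the 215 ranked pairs the lower member stays the same; for a single reaction energy the median shift is 14.4 kcal/mol: at least twice a difference's 0.5 kcal/mol; whether the harmonic treatment is right in itself, these counts do not say.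

For this pair the rule is off by 1.2 kcal/mol, a miss within the 1.2 kcal/mol that covers eight pairs in ten; and a ranking is possible in free energy (the 4-(methoxycarbonyl)phenyl member lower) but not in electronic energy.

How often such an estimate holds was counted on some computed cases of the class; for further cases it may hold less often.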